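An isopropoxy group and a phenyl ring sit next to the reacting atoms in this step: `CC(C)O[C:3](=[CH2:8])[N-:1][N+:2]#[C:4]c1ccccc1>>CC(C)O[C:3]1=[N:1][N:2]=[C:4](c2ccccc2)[CH2:8]1`. The step drawn here, read from left to right, is a 1,5-electrocyclisation of an N-vinyl nitrile imine.

On the left stands an open chain. At one end, C4 carries the phenyl ring and is joined by a triple bond to N2, which has a formal plus charge. N2 is bonded to N1, which has a formal minus charge. N1 is bonded to C3. C3 carries the oxygen of the isopropoxy group and has a double bond to C8. C8 is a methylene end with two hydrogens. The molecule is neutral overall, with its two charges on neighbouring nitrogens.

On the right stands a five-membered ring made of C3, N1, N2, C4 and C8, and the formal charges are gone. The new bond is C4-C8, which joins the carbon bearing the phenyl ring to the methylene end. No bond breaks in the drawing; the other changes lie in where the multiple bonds are drawn. N1-C3 rises to a double bond. C3-C8 drops to a single bond. C4-N2, triple on the left, drops to a double bond. C4 has two neighbours on the left, N2 and the phenyl ring; on the right it has three, with C8 added. C8 has one neighbour besides its hydrogens on the left, C3, and two on the right, C3 and C4.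

Both levels are run on one set of geometries, from B3LYP-D3(BJ)/def2-SVP; a reaction energy is the difference between the reactant and the product, each at its lowest located minimum; all energies are electronic energies in the gas phase. This step's reaction energy is -43.1 kcal/mol at B3LYP/def2-SVP and -44.7 kcal/mol at B3LYP-D3(BJ)/def2-SVP; the shift is -1.6 kcal/mol. Over 133 counted steps of this class, the same change of level shifts the reaction energy by -1.5 kcal/mol in the median, by -2.1 kcal/mol to -0.7 kcal/mol in eight of ten; this step, one of those counted, lies inside that span. As to a further step of the class, the estimate of the reaction energy at B3LYP-D3(BJ)/def2-SVP is the value at B3LYP/def2-SVP less 1.5 kcal/mol, usually to within 0.8 kcal/mol, that span's farthest reach from its median; it is the shift's spread that the margin measures: how near either level comes to the true value is another matter. Worked on this step, -43.1 kcal/mol less 1.5 kcal/mol makes -44.6 kcal/mol; the calculation at B3LYP-D3(BJ)/def2-SVP has -44.7 kcal/mol; the two values lie 0.1 kcal/mol apart, inside the margin.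

How often such an estimate holds was counted on some computed cases of the class; for further cases it may hold less often.

With the geometries unchanged, a better level, ωB97M-V/def2-TZVP, gives this step a reaction energy of -56.1 kcal/mol.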